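`C[n:3]1[n:6][c:1](-c2ccco2)[o:7][c:5]1=O`

In the reactant a methyl group sits on N3, a furan ring is joined to C1 through its carbon next to oxygen, and C5 bears a carbonyl oxygen outside the ring: `C[n:3]1[n:6][c:1](-c2ccco2)[o:7][c:5]1=O>>C[N-:3][N+:6]#[C:1]c1ccco1.O=[C:5]=[O:7]`. As drawn, from left to right, this step is a loss of carbon dioxide from a 1,3,4-oxadiazol-2(3H)-one to a nitrile imine. The central ring of `C[n:3]1[n:6][c:1](-c2ccco2)[o:7][c:5]1=O` has five atoms, N3, N6, C1, O7 and C5 in that order, with a double bond between N6 and C1 and no formal charge on any atom. Two bonds of this ring break: C1-O7 and N3-C5. The product side holds two separate molecules. One is `C[N-:3][N+:6]#[C:1]c1ccco1`, an open chain running N3, N6, C1. N3 carries a formal negative charge and N6 a formal positive charge, and the link between N6 and C1 is drawn as a triple bond. The other is `O=[C:5]=[O:7]`, in which C5 stands between O7 and the carbonyl oxygen. C5-O7 rises to a double bond. Every bonded pair of atoms on the product side is already bonded in the reactant, and no bond joins two atoms that were apart. C1 and C5 each have three neighbours in the reactant and two on the product side.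
The geometries come from B3LYP-D3(BJ)/def2-SVP and stay the same at both levels; the energies are electronic, in the gas phase; a reaction energy is the difference between the separate, relaxed molecules of the two sides. At B3LYP-D3(BJ)/def2-SVP this step's reaction energy is 45.4 kcal/mol; at ωB97M-V/def2-TZVP it is 49.3 kcal/mol: the reaction energy shifts by +3.9 kcal/mol. Over 111 counted steps of this class, the median shift is +4.0 kcal/mol and eight of ten fall between +3.3 kcal/mol and +4.9 kcal/mol; this step, one of those counted, lies inside that span. For a further step in this class, its reaction energy at B3LYP-D3(BJ)/def2-SVP plus 4.0 kcal/mol stands for the one at ωB97M-V/def2-TZVP, allowing 0.9 kcal/mol, as far as that span reaches from the median; the margin tells how well the one level can stand in for the other in this class, not how accurate either is. Worked on this step, 45.4 kcal/mol plus 4.0 kcal/mol makes 49.4 kcal/mol; the calculation at ωB97M-V/def2-TZVP has 49.3 kcal/mol, a gap of 0.1 kcal/mol, inside the margin.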